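`C[C:3](=O)[NH:8][CH:4](C)[OH:2]`

Ring to keep in mind: four reacting atoms, C3, N8, C4 and O2, closed into a ring at the saddle point of this reaction: `C[C:3](=O)[NH:8][CH:4](C)[OH:2]>>[H]/[N:8]=[CH:4]\C.C[C:3](=O)[OH:2]`. A class here gathers steps in which the same bonds change; in this step a carbon-oxygen bond forms, a carbon-nitrogen bond breaks, a carbon-oxygen bond breaks and a carbon-nitrogen single bond becomes a double bond; its fellow members are steps that start from one molecule, from two public data sets, recomputed here. The sorting looks at the changing bonds and at which of them share an atom, at nothing beyond in the molecule; the members hold up to 10 non-hydrogen atoms.

The reactant is one open-chain molecule, an amide with a hydroxyl group on the carbon attached to its nitrogen. N8 stands between two carbons and carries one hydrogen. C3 is the carbonyl carbon of the acetyl group: it bears a methyl group and a doubly bonded oxygen. C4 is the other carbon on N8: it bears a methyl group, a hydrogen and the hydroxyl oxygen O2. In the drawing, C3 and O2 are three bonds apart, through N8 and C4.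

N8-C3 breaks, which takes the acetyl group off the nitrogen. C4-O2 breaks too, and the hydroxyl oxygen parts from C4. C3-O2 forms, the one new bond between heavy atoms. C4-N8 rises to a double bond. Two molecules come out of one: acetic acid, where C3 now bears O2 as its hydroxyl oxygen, and an imine, where N8 keeps one hydrogen on its double bond to C4.

B3LYP-D3(BJ)/def2-SVP, gas phase, for energies, geometries and harmonic frequencies alike; in this class one molecule passes through the saddle point, and both barriers count from the minimum at the reactant end of the path. No vibration is ever at rest; what all of them keep at absolute zero is the zero-point energy, and its change enters the barrier. The electronic barrier of this step, 65.6 kcal/mol, becomes 62.9 kcal/mol with zero-point energy: the correction amounts to -2.7 kcal/mol. Four in five of 134 counted steps of the class show a correction from -4.0 kcal/mol to -2.3 kcal/mol, median -3.2 kcal/mol; this step's correction lies inside that range. An estimate for a further step of the class: its electronic barrier with 3.2 kcal/mol taken off, give or take 0.9 kcal/mol; at least four counted steps in five bear that out. The rule's answer for this step is 62.4 kcal/mol, the calculated barrier 62.9 kcal/mol; they part by 0.5 kcal/mol: inside the margin.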